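`Cc1cc(OC(C)C)c[n:1][c:8]1[N:9]=[N+:2]=[N-:5]`

The azide group sits on C8, and C8 is bonded to the ring nitrogen N1. The other ring neighbour of C8 carries a methyl group. An isopropoxy group stands on the ring carbon next but one to N1. Drawn out, the step is `Cc1cc(OC(C)C)c[n:1][c:8]1[N:9]=[N+:2]=[N-:5]>>Cc1cc(OC(C)C)c[n:1]2[c:8]1[n:9][n:2][n:5]2`. The step drawn here, read from left to right, is an azide-tetrazole ring closure. One bond forms as drawn: N1-N5 closes onto the end of the azide. No bond is drawn as breaking. The product has a five-membered ring fused to the six-membered ring.

What should this closure cost? The forecaster reasoned that the azide would have to bend for N5 to swing over toward N1. It reasoned that this bending and the pyramidalizing of the lone pair on N1 would dominate the cost, but it was mistaken about that lone pair, which lies in the ring plane and needs no pyramidalizing to form the bond. The forecaster reasoned that the isopropoxy group would raise the electron density at N1 and nudge the barrier down, but the premise is mistaken, as the group is meta to N1 and its pi donation does not reach that atom. On the forecaster's reasoning, the barrier should therefore be low but not trivial.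

Where should the closure end? The forecaster judged that a new ring and a new sigma bond would outweigh the loss of a weak azide pi component. The forecaster reasoned that the ring would also favour the azide form somewhat. The closed product should still lie moderately downhill.

How high does the saddle point stand? Here the level is ωB97M-V/def2-TZVP//B3LYP-D3(BJ)/def2-SVP in the gas phase, energies are told in electronic energy and a barrier is measured from the reactant at its lowest located minimum, save where something else is named. The calculation arrives at a barrier of 19.5 kcal/mol in electronic energy above the reactant at its lowest located minimum at ωB97M-V/def2-TZVP//B3LYP-D3(BJ)/def2-SVP in the gas phase. As for that height, the blind forecast of 19.0 kcal/mol for the barrier in electronic energy above the reactant at its lowest located minimum at ωB97M-V/def2-TZVP//B3LYP-D3(BJ)/def2-SVP in the gas phase turned out 0.5 kcal/mol too low, which counts as a hit.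

What happens to that figure when other kinds of energy replace it? The first correction brings a barrier of 19.0 kcal/mol in electronic energy with zero-point energy above the reactant at its lowest located minimum at ωB97M-V/def2-TZVP//B3LYP-D3(BJ)/def2-SVP in the gas phase. The next kind of energy comes to a barrier of 18.4 kcal/mol in enthalpy above the reactant at its lowest located minimum at ωB97M-V/def2-TZVP//B3LYP-D3(BJ)/def2-SVP in the gas phase. Then comes a barrier of 19.9 kcal/mol in free energy (harmonic, 1 atm) above the reactant at its lowest located minimum at ωB97M-V/def2-TZVP//B3LYP-D3(BJ)/def2-SVP in the gas phase. Treating the soft vibrations apart leaves a barrier of 19.7 kcal/mol in free energy (low modes after Grimme, 1 atm) above the reactant at its lowest located minimum at ωB97M-V/def2-TZVP//B3LYP-D3(BJ)/def2-SVP in the gas phase.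

The standard state of a free energy names the reference concentration of a dissolved species, a fixed number of moles per litre. On that footing, the saddle point stands at a barrier of 19.9 kcal/mol in free energy (harmonic, 1 M) above the reactant at its lowest located minimum at ωB97M-V/def2-TZVP//B3LYP-D3(BJ)/def2-SVP in the gas phase. The low-mode version comes to a barrier of 19.7 kcal/mol in free energy (low modes after Grimme, 1 M) above the reactant at its lowest located minimum at ωB97M-V/def2-TZVP//B3LYP-D3(BJ)/def2-SVP in the gas phase.

Where does the step lead? The closure shows a reaction energy of -6.6 kcal/mol in electronic energy between the minima at the two ends of the path at ωB97M-V/def2-TZVP//B3LYP-D3(BJ)/def2-SVP in the gas phase. The step has a reaction energy of -6.6 kcal/mol in electronic energy between the reactant and the product, each at its lowest located minimum at ωB97M-V/def2-TZVP//B3LYP-D3(BJ)/def2-SVP in the gas phase. The calculation reports a reaction energy of -0.2 kcal/mol in electronic energy between the minima at the two ends of the path at B3LYP-D3(BJ)/def2-SVP in the gas phase. The blind forecast of -7.0 kcal/mol for the reaction energy in electronic energy between the reactant and the product, each at its lowest located minimum at ωB97M-V/def2-TZVP//B3LYP-D3(BJ)/def2-SVP in the gas phase turned out 0.4 kcal/mol too low, which counts as a hit.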